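`O=[C:2]=[C:9](Cl)Cl.COCC[C:7]#[CH:8]`

Two bonds have to be made here, C9-C7 and C2-C8, in `O=[C:2]=[C:9](Cl)Cl.COCC[C:7]#[CH:8]>>COCC[C:7]1=[CH:8][C:2](=O)[C:9]1(Cl)Cl`. Nothing is drawn as breaking outright, yet the drawing changes elsewhere too: C9-C2 is drawn double on the left and single on the right, and C8-C7 is drawn triple on the left and double on the right. The two chlorines stay on C9, the oxygen stays on C2, and the methoxyethyl chain stays on C7. The product is a four-membered ring. As drawn, from left to right, this step is a [2+2] cycloaddition of a ketene with an alkyne to a cyclobutenone.

When I plan a reaction, I want one number for the climb, and here I have to pin that number down. How high is the saddle point? Which kind of energy do I quote for it? From which starting point do I count?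

To put a figure on the climb, the level is ωB97M-V/def2-TZVP//B3LYP-D3(BJ)/def2-SVP in the gas phase, the energies are given in electronic energy and a barrier is counted from the separated molecules, unless something else is named. On that basis the calculation finds a barrier of 14.0 kcal/mol at ωB97M-V/def2-TZVP//B3LYP-D3(BJ)/def2-SVP in the gas phase, in electronic energy, above the separated molecules. Zero-point energy is the next term to bring in, and with it the step has a barrier of 14.6 kcal/mol at ωB97M-V/def2-TZVP//B3LYP-D3(BJ)/def2-SVP in the gas phase, in electronic energy with zero-point energy, above the separated molecules. Enthalpy comes next, with a barrier of 14.2 kcal/mol at ωB97M-V/def2-TZVP//B3LYP-D3(BJ)/def2-SVP in the gas phase, in enthalpy, above the separated molecules. Free energy brings a barrier of 27.1 kcal/mol at ωB97M-V/def2-TZVP//B3LYP-D3(BJ)/def2-SVP in the gas phase, in free energy (harmonic, 1 atm), above the separated molecules. A separate treatment of the low modes gives a barrier of 28.0 kcal/mol at ωB97M-V/def2-TZVP//B3LYP-D3(BJ)/def2-SVP in the gas phase, in free energy (low modes after Grimme, 1 atm), above the separated molecules.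

The standard state names the pressure or concentration that every species is taken to have when a free energy is quoted; for dissolved species it is a fixed concentration, not a fixed gas pressure. On that footing the harmonic treatment shows a barrier of 25.2 kcal/mol at ωB97M-V/def2-TZVP//B3LYP-D3(BJ)/def2-SVP in the gas phase, in free energy (harmonic, 1 M), above the separated molecules, and the treatment of the low modes shows a barrier of 26.2 kcal/mol at ωB97M-V/def2-TZVP//B3LYP-D3(BJ)/def2-SVP in the gas phase, in free energy (low modes after Grimme, 1 M), above the separated molecules.

So far every count has begun at the separated molecules. The other starting point is the complex of the two partners, the minimum at the reactant end of the path. The saddle point then carries a barrier of 16.8 kcal/mol at ωB97M-V/def2-TZVP//B3LYP-D3(BJ)/def2-SVP in the gas phase, in electronic energy, above the complex of the two partners. In free energy, the same start gives a barrier of 18.7 kcal/mol at ωB97M-V/def2-TZVP//B3LYP-D3(BJ)/def2-SVP in the gas phase, in free energy (harmonic, 1 atm), above the complex of the two partners.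

How far apart do the two starting points lie? Counted from the complex of the two partners the barrier in electronic energy at B3LYP-D3(BJ)/def2-SVP in the gas phase is 6.1 kcal/mol higher than counted from the separated molecules. One caution: in a basis of this size each partner borrows the other's basis functions once the two are close, which lowers the complex and the transition state by a few kcal/mol against the separated molecules (basis-set superposition).

Where does the step lead? The path ends with a reaction energy of -54.6 kcal/mol at ωB97M-V/def2-TZVP//B3LYP-D3(BJ)/def2-SVP in the gas phase, in electronic energy, between the minima at the two ends of the path. The geometry level has a reaction energy of -55.0 kcal/mol at B3LYP-D3(BJ)/def2-SVP in the gas phase, in electronic energy, between the minima at the two ends of the path.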